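`CC(=O)[CH:2]=[N+:9]=[N-:5].C[C:8](C1CC1)=[S:4]`

How high is the barrier of the step below, and what does the word barrier stand for in each number quoted for it?

The bonds change in a ring of five atoms: C2, N9, N5, C8 and S4. The step as drawn is `CC(=O)[CH:2]=[N+:9]=[N-:5].C[C:8](C1CC1)=[S:4]>>CC(=O)[C@H:2]1[N:9]=[N:5][C@@:8](C)(C2CC2)[S:4]1`. C2 carries a hydrogen and the acetyl group; C8 carries a methyl group and a cyclopropyl ring. Two bonds form, C2-S4 and N5-C8. C2-N9 drops to a single bond, and so does S4-C8. The step drawn here, read from left to right, is a 1,3-dipolar cycloaddition of a diazo compound to a thiocarbonyl group. The transition state is s-cis: the non-reacting carbonyl group on C2 has its oxygen on the same side of its bond to C2 as the double bond C2-N9.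

How high does this saddle point lie above the separated molecules? Does that height stay put when the kind of energy changes? Where does the step end?

Throughout, barriers are counted from the separated molecules; unless something else is named they are given in electronic energy, in the gas phase, at ωB97M-V/def2-TZVP//B3LYP-D3(BJ)/def2-SVP. The calculation places the saddle point at an 11.7 kcal/mol barrier in electronic energy above the separated molecules at ωB97M-V/def2-TZVP//B3LYP-D3(BJ)/def2-SVP in the gas phase. Zero-point energy comes in next, with a 12.8 kcal/mol barrier in electronic energy with zero-point energy above the separated molecules at ωB97M-V/def2-TZVP//B3LYP-D3(BJ)/def2-SVP in the gas phase.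

The enthalpy of activation is the enthalpy of the saddle point minus that of the separated molecules: electronic energy with zero-point and thermal energy and the pressure-volume term. This kind of energy yields a 12.3 kcal/mol barrier in enthalpy above the separated molecules at ωB97M-V/def2-TZVP//B3LYP-D3(BJ)/def2-SVP in the gas phase. Going from electronic energy to enthalpy at B3LYP-D3(BJ)/def2-SVP in the gas phase moves the barrier, counted from the separated molecules, by 0.6 kcal/mol, which counts as about the same.

Turning to free energy, the harmonic treatment arrives at a 26.4 kcal/mol barrier in free energy (harmonic, 1 atm) above the separated molecules at ωB97M-V/def2-TZVP//B3LYP-D3(BJ)/def2-SVP in the gas phase. Going from electronic energy to free energy (harmonic, 1 atm) at B3LYP-D3(BJ)/def2-SVP in the gas phase raises the barrier, counted from the separated molecules, by 14.7 kcal/mol. Treating the low modes after Grimme brings a 26.8 kcal/mol barrier in free energy (low modes after Grimme, 1 atm) above the separated molecules at ωB97M-V/def2-TZVP//B3LYP-D3(BJ)/def2-SVP in the gas phase.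

The standard state is the remaining choice. Passing to the molar standard state, the harmonic treatment has a 24.5 kcal/mol barrier in free energy (harmonic, 1 M) above the separated molecules at ωB97M-V/def2-TZVP//B3LYP-D3(BJ)/def2-SVP in the gas phase. With the low modes after Grimme, the same standard state has a 24.9 kcal/mol barrier in free energy (low modes after Grimme, 1 M) above the separated molecules at ωB97M-V/def2-TZVP//B3LYP-D3(BJ)/def2-SVP in the gas phase.

The ring closes to `CC(=O)[C@H]1N=N[C@@](C)(C2CC2)S1`. The step has a reaction energy in electronic energy between the minima at the two ends of the path at ωB97M-V/def2-TZVP//B3LYP-D3(BJ)/def2-SVP in the gas phase that comes to -16.9 kcal/mol. The step also has a reaction energy in electronic energy between the minima at the two ends of the path at B3LYP-D3(BJ)/def2-SVP in the gas phase that comes to -9.0 kcal/mol.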